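`C[C:7](=O)[O:3]/[CH:9]=[CH:1]/N`

A: Start with the bonds. C7-C1 forms and C7-O3 breaks. The acetyl carbon C7 leaves the oxygen O3 and ends up on the carbon C1 that carries the amino group.

B: Show me both ends.

A: The reactant is `C[C:7](=O)[O:3]/[CH:9]=[CH:1]/N`, the product is `C[C:7](=O)[CH:1](N)[CH:9]=[O:3]`. As drawn, C9-O3 rises to a double bond and C9-C1 drops to a single bond. The enol ester turns into an aldehyde with a ketone beside it.

B: So the atoms involved are C7, O3, C9 and C1. What do they look like at the saddle point?

A: There the reacting atoms form a ring of four atoms. The saddle point and the minima on both sides were optimised at B3LYP-D3(BJ)/def2-SVP in the gas phase.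

B: Then my questions are plain. How high is the barrier at the level of the geometries, and what do the other levels give as single points on those geometries? Before you say an energy, fix the convention.

A: Here it is: unless something else is named, an energy here is an electronic energy at B3LYP-D3(BJ)/def2-SVP in the gas phase, and a barrier is counted from the minimum at the reactant end of the path. For the acyl shift the optimisation level yields a 55.3 kcal/mol barrier in electronic energy above the minimum at the reactant end of the path at B3LYP-D3(BJ)/def2-SVP in the gas phase.

B: And the two end minima against each other?

A: Between them lies a 3.4 kcal/mol reaction energy in electronic energy between the minima at the two ends of the path at B3LYP-D3(BJ)/def2-SVP in the gas phase.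

B: Take the closest relative by name next, the same level with the dispersion term removed.

A: That single point has a 57.1 kcal/mol barrier in electronic energy above the minimum at the reactant end of the path at B3LYP/def2-SVP//B3LYP-D3(BJ)/def2-SVP in the gas phase. Stated as a difference, at B3LYP-D3(BJ)/def2-SVP, in electronic energy, the D3(BJ) dispersion term lowers the barrier, counted from the minimum at the reactant end of the path, by 1.8 kcal/mol. Its value for the two ends is a 5.5 kcal/mol reaction energy in electronic energy between the minima at the two ends of the path at B3LYP/def2-SVP//B3LYP-D3(BJ)/def2-SVP in the gas phase.

B: Now the two levels with the other basis set, one at a time.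

A: The one by the Minnesota name comes out with a 59.4 kcal/mol barrier in electronic energy above the minimum at the reactant end of the path at M06-2X/def2-TZVP//B3LYP-D3(BJ)/def2-SVP in the gas phase. As a shift, set against B3LYP-D3(BJ)/def2-SVP, M06-2X/def2-TZVP//B3LYP-D3(BJ)/def2-SVP raises the barrier, counted from the minimum at the reactant end of the path, by 4.1 kcal/mol, both in electronic energy in the gas phase. For the ends it has a 4.4 kcal/mol reaction energy in electronic energy between the minima at the two ends of the path at M06-2X/def2-TZVP//B3LYP-D3(BJ)/def2-SVP in the gas phase.

B: And the remaining one?

A: For the ends it returns a 1.7 kcal/mol reaction energy in electronic energy between the minima at the two ends of the path at ωB97M-V/def2-TZVP//B3LYP-D3(BJ)/def2-SVP in the gas phase. The climb to the four-atom ring is a 58.1 kcal/mol barrier in electronic energy above the minimum at the reactant end of the path at ωB97M-V/def2-TZVP//B3LYP-D3(BJ)/def2-SVP in the gas phase.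

B: How does that stand against the level of the geometries?

A: In the computed comparison, set against B3LYP-D3(BJ)/def2-SVP, ωB97M-V/def2-TZVP//B3LYP-D3(BJ)/def2-SVP raises the barrier, counted from the minimum at the reactant end of the path, by 2.8 kcal/mol, both in electronic energy in the gas phase.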